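Take the two molecules as you find them drawn, and start with what sits on and next to the reacting atoms: `Clc1ccc([C:6]([CH:7]=[C:9]=[O:2])=[O:10])cc1.C[C:8]#[CH:4]>>C[c:8]1[c:9](=[O:2])[cH:7][c:6](-c2ccc(Cl)cc2)[o:10][cH:4]1`. As drawn, from left to right, this step is a [4+2] cycloaddition of an alpha-oxoketene with an alkyne to a 4H-pyran-4-one.

What do you see in the molecule with the chlorine? Read along its chain. O10 is a carbonyl oxygen, double-bonded to C6. C6 carries an aryl ring with chlorine at the para position, and a single bond joins it to C7. C7 bears one hydrogen and a double bond to C9. C9 is the ketene carbon, and its two neighbours are C7 and O2.

And the other molecule? It is a short alkyne. A triple bond joins C8 and C4; C8 carries a methyl group and C4 a hydrogen. The two ends of that triple bond are therefore different, and you have to look at the product to see which end pairs with which atom.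

Which new bonds does the drawing demand? There are two: O10-C4 forms and C9-C8 forms. The methyl-bearing carbon C8 pairs with the ketene carbon C9, and C4, with its hydrogen, pairs with the carbonyl oxygen O10. No bond breaks.

What becomes of the bonds already there? O10-C6 drops to a single bond. C6-C7 rises to a double bond. C7-C9 drops to a single bond. C4-C8, the triple bond of the alkyne, drops to a double bond.

The product has a new six-membered ring of O10, C6, C7, C9, C8 and C4. O10 is now the ring oxygen between C6 and C4, C9 is a ring carbonyl carbon bearing O2, and C8 bears the methyl group next to it.

In this class two molecules meet at the saddle point; level, geometries and harmonic frequencies: B3LYP-D3(BJ)/def2-SVP; ideal gases, 298.15 K, 1 atm each; barriers count from the separated molecules. A Gibbs free energy of activation adds to the electronic barrier the changes in zero-point energy, thermal enthalpy and, times minus the temperature, entropy. A correction of +12.9 kcal/mol leads from 16.3 kcal/mol in electronic energy to 29.2 kcal/mol in free energy. By itself the entropy term is +12.2 kcal/mol: two molecules that moved freely are one unit at the saddle point, and that motion is now vibration. Over 239 counted reactions of the class: a median of +12.7 kcal/mol, +11.4 kcal/mol to +13.9 kcal/mol for four in five; here it lies inside that range. What to try on a further reaction of the class: add 12.7 kcal/mol, allow a margin of 1.3 kcal/mol; at least four cases in five stayed inside that. This reaction's own sum, 29.0 kcal/mol, misses the computed 29.2 kcal/mol by 0.2 kcal/mol: inside the margin.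

How often such an estimate holds was counted on some computed cases of the class; for further cases it may hold less often.

With the geometries unchanged, a better level, ωB97M-V/def2-TZVP, gives this step an electronic barrier of 24.5 kcal/mol.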